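`Clc1ccc([CH:8]=[N+:5]=[N-:6])cc1.CS[CH:7]=[CH2:9]`

The bonds of this step change within a ring of five atoms, C8, N5, N6, C9 and C7. Three of them come from the diazo compound `Clc1ccc([CH:8]=[N+:5]=[N-:6])cc1`, in which C8 bears the chlorophenyl group and a hydrogen, N5 carries the formal positive charge and the terminal N6 the negative one. The other two come from the alkene `CS[CH:7]=[CH2:9]`, whose C7 bears the methylthio group while C9 is an unsubstituted methylene end. In the product `CS[C@H:7]1[C@@H:8](c2ccc(Cl)cc2)[N:5]=[N:6][CH2:9]1` the ring is closed by two new bonds: C8-C7 forms between the two substituted carbons, and N6-C9 forms between the terminal nitrogen and the methylene carbon. As drawn, C8-N5 drops to a single bond and C7-C9 drops to a single bond, and the formal charges on the two nitrogen atoms are gone.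

The drawn structures tell which atoms join; they give no energy. How high does the saddle point of this ring closure lie, and does one number suffice to say so? A convention has to be fixed at this point: barriers are counted from the separated molecules; unless something else is named they are given in electronic energy, in the gas phase, at ωB97M-V/def2-TZVP//B3LYP-D3(BJ)/def2-SVP. In that convention the cycloaddition has a barrier of 19.3 kcal/mol in electronic energy above the separated molecules at ωB97M-V/def2-TZVP//B3LYP-D3(BJ)/def2-SVP in the gas phase.

What do other levels give for the same geometries? Set side by side, keeping the structures of the saddle point and of the minima on both sides as B3LYP-D3(BJ)/def2-SVP gave them, the barrier in electronic energy above the separated molecules in the gas phase is 14.6 kcal/mol at B3LYP-D3(BJ)/def2-SVP, 23.5 kcal/mol at B3LYP/6-31G(d), 16.6 kcal/mol at PBE0-D3(BJ)/def2-TZVP, 18.8 kcal/mol at ωB97X-D/def2-SVP and 19.3 kcal/mol at ωB97M-V/def2-TZVP. Each value can also be read against the level at which the geometries were optimised. For the hybrid functional in the triple-zeta basis, in electronic energy in the gas phase, the change from B3LYP-D3(BJ)/def2-SVP to PBE0-D3(BJ)/def2-TZVP//B3LYP-D3(BJ)/def2-SVP raises the barrier, counted from the separated molecules, by 2.0 kcal/mol. For the range-separated functional in the geometry's own basis, in electronic energy in the gas phase, the change from B3LYP-D3(BJ)/def2-SVP to ωB97X-D/def2-SVP//B3LYP-D3(BJ)/def2-SVP raises the barrier, counted from the separated molecules, by 4.2 kcal/mol. For the remaining level of the set, in electronic energy in the gas phase, the change from B3LYP-D3(BJ)/def2-SVP to B3LYP/6-31G(d)//B3LYP-D3(BJ)/def2-SVP raises the barrier, counted from the separated molecules, by 8.9 kcal/mol.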